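What happens when this diazo compound meets this alkene, and how high is the barrier to it?

Let us begin with the reaction as drawn: `C[CH:2]=[N+:7]=[N-:8].CC[C:4](C)=[CH2:3]>>CC[C@@:4]1(C)[N:8]=[N:7][C@H:2](C)[CH2:3]1`. On the left, C2 carries one methyl group and one hydrogen, and a double bond joins it to N7. N7 bears the formal plus charge. N8, at the end of the chain, bears the formal minus charge and has no substituent. So C2, N7 and N8 make an unbranched chain with a methyl group on its carbon end. In the other molecule, C3 is a bare methylene end with two hydrogens. C4, across the double bond from it, carries a methyl group and an ethyl group and has no hydrogen at all.

Now read across the arrow. C2 is joined to C3 and N8 is joined to C4, so a ring closes. The ring as drawn holds five atoms: C4, N8, N7, C2 and C3. A double bond still joins N7 and N8 in the drawn product, and neither of them shows a formal charge there. No hydrogen moves: C2 keeps its one hydrogen and C3 keeps its two. The alkene carbon with the two alkyl groups ends up bonded to nitrogen, and the methylene end ends up bonded to carbon. C2 and C4 are both stereocentres in the product, with C3 as the ring methylene between them. Every atom of the two molecules appears in the product, and nothing leaves. At the transition state the reacting atoms form a ring of five atoms.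

How high, then, is the step?

Energies are electronic, at B3LYP-D3(BJ)/def2-SVP; the barrier is counted from the complex of the two partners; each number in a solvent rests on single points at the gas-phase geometries and is set against the gas phase; 0.5 kcal/mol or less counts as about the same. For this ring closure the calculation gives a barrier of 16.3 kcal/mol in the gas phase. For acetonitrile, the conductor-like model raises the barrier by 0.1 kcal/mol; SMD lowers it by 0.2 kcal/mol: both count as about the same as in the gas phase. For toluene, the conductor-like model raises the barrier by 0.1 kcal/mol; SMD lowers it by 0.1 kcal/mol: both count as about the same as in the gas phase. Acetonitrile and toluene leave the barrier about where the other does, 0.0 kcal/mol apart, both in the conductor-like model. Charges are IAO charges. The labelled atoms are C2, N7 and N8 of the diazo chain and C3 and C4 of the alkene: C2-C3 and N8-C4 are the new bonds, and C2-N7 and C3-C4 each drop to a single bond. At the transition state the labelled atoms bear 0.30 e less charge, signs aside, than at the reactant end of the path. In every 100 steps computed alike whose labelled atoms bear over 0.10 e less charge, signs aside, at the transition state, acetonitrile in the conductor-like model lowers the barrier in 31, raises it in 33 and leaves it about the same in 36: this step belongs to the 36 with about the same barrier; in SMD acetonitrile leaves this step's barrier about the same.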